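The four-membered ring of `C[C:3]1=[CH:8][C:9](=O)[C@:5]1(C)Oc1ccccc1` has a carbonyl carbon at C9, a hydrogen on C8, a methyl group on C3, and both a methyl group and a phenoxy group on C5, which is bonded to C9. The step under discussion is `C[C:3]1=[CH:8][C:9](=O)[C@:5]1(C)Oc1ccccc1>>C/[C:3]([CH:8]=[C:9]=O)=[C:5](\C)Oc1ccccc1`. The step drawn here, read from left to right, is an electrocyclic ring opening of a cyclobutenone to a vinylketene. C9-C5 breaks, C8-C3 drops to a single bond, C3-C5 rises to a double bond, and C9-C8 rises to a double bond.

From these structures one would expect the lone pair of the phenoxy oxygen to feed the orbital developing at C5 as C9-C5 lengthens. That help should ease the transition state and give a barrier a bit below that of the unsubstituted ring. The forecaster reasoned that the two sides could not lie far apart in energy. It thought that the methyl groups on C3 and C5 would help the open form through a substituted conjugated double bond. The forecaster judged that opening the four-membered ring and this help would just outweigh the cost of the ketene. The open form was thought to lie slightly below the closed ring.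

Unless something else is named, an energy here is an electronic energy at ωB97M-V/def2-TZVP on geometries from B3LYP-D3(BJ)/def2-SVP in the gas phase, and a barrier is counted from the reactant at its lowest located minimum. The calculation places the saddle point at a barrier of 39.2 kcal/mol in electronic energy above the reactant at its lowest located minimum at ωB97M-V/def2-TZVP//B3LYP-D3(BJ)/def2-SVP in the gas phase. The blind forecast of 27.0 kcal/mol for the barrier in electronic energy above the reactant at its lowest located minimum at ωB97M-V/def2-TZVP//B3LYP-D3(BJ)/def2-SVP in the gas phase came out 12.2 kcal/mol too low.

The path also has a starting point of its own, the minimum at its reactant end. Counted from there, the same saddle point stands at a barrier of 38.6 kcal/mol in electronic energy above the minimum at the reactant end of the path at ωB97M-V/def2-TZVP//B3LYP-D3(BJ)/def2-SVP in the gas phase.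

The method is the next thing to vary. Keeping the structures of the saddle point and of the minima on both sides as B3LYP-D3(BJ)/def2-SVP gave them, the barrier in electronic energy above the reactant at its lowest located minimum in the gas phase is 36.0 kcal/mol at B3LYP-D3(BJ)/def2-SVP, 40.0 kcal/mol at M06-2X/6-31G(d), 38.6 kcal/mol at PBE0-D3(BJ)/def2-SVP and 39.2 kcal/mol at ωB97M-V/def2-TZVP. Two of these methods can be set directly beside the one that supplied the geometries. Set against B3LYP-D3(BJ)/def2-SVP, M06-2X/6-31G(d)//B3LYP-D3(BJ)/def2-SVP raises the barrier, counted from the reactant at its lowest located minimum, by 4.0 kcal/mol, both in electronic energy in the gas phase. Likewise, set against B3LYP-D3(BJ)/def2-SVP, PBE0-D3(BJ)/def2-SVP//B3LYP-D3(BJ)/def2-SVP raises the barrier, counted from the reactant at its lowest located minimum, by 2.6 kcal/mol, both in electronic energy in the gas phase.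

The surroundings of the molecule come last. Going from the gas phase to a conductor-like polarizable continuum model of acetonitrile at B3LYP-D3(BJ)/def2-SVP, in electronic energy, moves the barrier, counted from the reactant at its lowest located minimum, by 0.5 kcal/mol, which counts as about the same. Next, going from the gas phase to the SMD (solvation model based on density) continuum model of acetonitrile at B3LYP-D3(BJ)/def2-SVP, in electronic energy, moves the barrier, counted from the reactant at its lowest located minimum, by 0.7 kcal/mol, which counts as about the same. Then, going from the gas phase to a conductor-like polarizable continuum model of toluene at B3LYP-D3(BJ)/def2-SVP, in electronic energy, moves the barrier, counted from the reactant at its lowest located minimum, by 0.3 kcal/mol, which counts as about the same. Next, going from the gas phase to the SMD (solvation model based on density) continuum model of toluene at B3LYP-D3(BJ)/def2-SVP, in electronic energy, moves the barrier, counted from the reactant at its lowest located minimum, by 0.6 kcal/mol, which counts as about the same.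

The step ends with a -1.8 kcal/mol reaction energy in electronic energy between the minima at the two ends of the path at ωB97M-V/def2-TZVP//B3LYP-D3(BJ)/def2-SVP in the gas phase. The ring opening also shows a -5.2 kcal/mol reaction energy in electronic energy between the minima at the two ends of the path at B3LYP-D3(BJ)/def2-SVP in the gas phase. The two sides have a -1.2 kcal/mol reaction energy in electronic energy between the separate, relaxed molecules of the two sides at ωB97M-V/def2-TZVP//B3LYP-D3(BJ)/def2-SVP in the gas phase. The blind forecast of -2.0 kcal/mol for the reaction energy in electronic energy between the separate, relaxed molecules of the two sides at ωB97M-V/def2-TZVP//B3LYP-D3(BJ)/def2-SVP in the gas phase came out 0.8 kcal/mol too low, which counts as a hit.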